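`C[C:7](=O)[O:2]/[C:3](C)=[CH:6]\[C:8](C)=[N:1]\CC#N`

You have two bonds to settle in this step, N1-C7 to make and O2-C7 to break, and you find both in the drawn reaction: `C[C:7](=O)[O:2]/[C:3](C)=[CH:6]\[C:8](C)=[N:1]\CC#N>>C[C:7](=O)[N:1](CC#N)/[C:8](C)=[CH:6]\[C:3](C)=[O:2]`. The step drawn here, read from left to right, is a 1,5-shift of an acyl group from oxygen to nitrogen.

What do you have on the left? The reactant is an open chain. C7 is the carbonyl carbon of an acetyl group, and that group is held on O2. O2 is attached to C3, which carries a methyl group and is double-bonded to C6. C6 bears one hydrogen and is joined by a single bond to C8. C8 carries another methyl group and is double-bonded to N1, and N1 carries a cyanomethyl group.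

And on the right? The product is an amide at one end and a ketone at the other: C7 has passed from O2 to N1, and O2 is left as the carbonyl oxygen on C3. N1 now has three carbon neighbours: C7, C8 and the methylene carbon of the cyanomethyl group. Which bonds of the chain change as drawn? C3-O2 rises to a double bond, C6-C3 drops to a single bond, C8-C6 rises to a double bond and N1-C8 drops to a single bond.

Only the level of the energy changes: the geometries are those of B3LYP-D3(BJ)/def2-SVP; the comparison is of electronic energies in the gas phase; by reaction energy is meant the difference between the reactant and the product, each at its lowest located minimum. From B3LYP-D3(BJ)/def2-SVP to ωB97M-V/def2-TZVP this step's reaction energy goes from -10.7 kcal/mol to -8.3 kcal/mol; the shift is +2.4 kcal/mol. Over 156 counted steps of this class, the median shift is +2.6 kcal/mol and eight of ten fall between +0.7 kcal/mol and +3.4 kcal/mol; this step, one of those counted, lies inside that span. With a further step of this class in hand, the class's rule gives its reaction energy at ωB97M-V/def2-TZVP as the one at B3LYP-D3(BJ)/def2-SVP plus 2.6 kcal/mol; the margin is 1.9 kcal/mol, as far as that span reaches from the median; the margin is on the shift between the two levels alone, not on how accurate either level is. This step by the rule: -10.7 kcal/mol plus 2.6 kcal/mol comes to -8.1 kcal/mol; the calculation at ωB97M-V/def2-TZVP has -8.3 kcal/mol, 0.2 kcal/mol away, inside the margin.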